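In `C[CH2:8][OH:7].N#Cc1ccc([C:4](C(F)(F)F)=[O:2])cc1>>C[CH:8]=[O:7].N#Cc1ccc([C@H:4](C(F)(F)F)[OH:2])cc1`, the bonds H8-C4 and H7-O2 have to form, and H8-C8 and O7-H7 have to break. The alcohol gives up two hydrogens from neighbouring atoms: H8 from C8, which also carries a methyl group, and H7 from O7. The two hydrogens end up at the two atoms of a carbonyl group: H8 at C4, which bears the trifluoromethyl group and the benzene ring with its cyano group, and H7 at O2. Across the drawn reaction, C8-O7 rises to a double bond and C4-O2 drops to a single bond. The step drawn here, read from left to right, is an uncatalysed transfer of two hydrogens from an alcohol to a carbonyl group.

How high is the barrier of this step? From which starting point is it counted? And how far does the number move when the method changes on the same geometries? Here the level is ωB97M-V/def2-TZVP//B3LYP-D3(BJ)/def2-SVP in the gas phase, energies are told in electronic energy and a barrier is measured from the separated molecules, save where something else is named. For the saddle point of this step, the calculation finds a barrier of 25.4 kcal/mol in electronic energy above the separated molecules at ωB97M-V/def2-TZVP//B3LYP-D3(BJ)/def2-SVP in the gas phase.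

The two molecules also form a complex, the minimum at the reactant end of the path, and this minimum offers a second starting point. The same saddle point then stands at a barrier of 30.2 kcal/mol in electronic energy above the complex of the two partners at ωB97M-V/def2-TZVP//B3LYP-D3(BJ)/def2-SVP in the gas phase.

How far apart do the two starting points lie on the method used for the geometries? Counted from the complex of the two partners the barrier in electronic energy at B3LYP-D3(BJ)/def2-SVP in the gas phase is 8.1 kcal/mol higher than counted from the separated molecules. The depth of the complex is no sharp number here: in a double-zeta basis close partners borrow each other's basis functions, and that lowers both the complex and the transition state by a few kcal/mol against the separated molecules.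

The next question concerns the method itself, with the structures held fixed. On the geometries optimised at B3LYP-D3(BJ)/def2-SVP, the saddle point's and those of the minima on both sides, the barrier in electronic energy above the separated molecules in the gas phase comes to 16.6 kcal/mol at B3LYP-D3(BJ)/def2-SVP, 26.4 kcal/mol at B3LYP/6-31G(d), 22.5 kcal/mol at B3LYP-D3(BJ)/def2-TZVP, 23.3 kcal/mol at M06-2X/6-31G(d) and 25.4 kcal/mol at ωB97M-V/def2-TZVP. Each of these values can be set against the one from the method that produced the geometries. With the functional kept and the basis set changed, from B3LYP-D3(BJ)/def2-SVP to B3LYP-D3(BJ)/def2-TZVP//B3LYP-D3(BJ)/def2-SVP the barrier, counted from the separated molecules, rises by 5.9 kcal/mol; both barriers are in electronic energy in the gas phase. With functional and basis set both changed, from B3LYP-D3(BJ)/def2-SVP to M06-2X/6-31G(d)//B3LYP-D3(BJ)/def2-SVP the barrier, counted from the separated molecules, rises by 6.7 kcal/mol; both barriers are in electronic energy in the gas phase. The third comparison concerns the remaining method: from B3LYP-D3(BJ)/def2-SVP to B3LYP/6-31G(d)//B3LYP-D3(BJ)/def2-SVP the barrier, counted from the separated molecules, rises by 9.8 kcal/mol; both barriers are in electronic energy in the gas phase.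

Where does the step lead, once the acetaldehyde-like product pair of the path is reached? The path has a -8.3 kcal/mol reaction energy in electronic energy between the minima at the two ends of the path at B3LYP-D3(BJ)/def2-SVP in the gas phase. The step has a -9.3 kcal/mol reaction energy in electronic energy between the minima at the two ends of the path at ωB97M-V/def2-TZVP//B3LYP-D3(BJ)/def2-SVP in the gas phase.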